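The opening glance at `c1c(COc2ccc(cc2)S([C@H]([C:1]([O-:9])=O)C)(=O)=O)cc(-c2c(C)cc(OC)cc2C)cc1.c1c([CH2:5][Br:6])ccc(c1)F>>c1c(cccc1COc1ccc(S([C@@H](C)[C:1](=O)[O:9][CH2:5]c2ccc(cc2)F)(=O)=O)cc1)-c1c(C)cc(OC)cc1C.[Br-:6]` falls on the carboxylate oxygen O9 and on C5, the methylene carbon that bears Br6. The change drawn is a displacement of halide from an alkyl halide by a carboxylate. In the substrate, C1 carries O9 and is bonded to a carbon that also bears a methyl group and the sulfonyl group. As drawn, O9-C5 forms and C5-Br6 breaks, and the product is an ester with bromide beside it.

The forecaster reasoned that O9 should attack C5 from the rear and expel bromide. The forecaster assumed that the anion would be held against the fluorobenzyl bromide in the reactants and that this binding would be lost at the saddle point. It reasoned that a real barrier should remain for that reason. The forecaster judged the carboxylate to be a modest nucleophile because its charge would be spread over two oxygens. The sulfonyl group was thought to withdraw further density, and the forecaster expected a barrier raised against that of a simple acetate. The forecaster argued that the ring should stabilise C5 in the transition structure and that bromide should be a good leaving group. The forecaster concluded with a single figure for the barrier. The forecaster reasoned that an anionic attacker on a benzylic carbon should give a loose transition state. It expected C5-Br6 to be stretched short of complete cleavage, and it expected O9-C5 to stay clear of its final length.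

The geometries and energies come from a neural network potential named OrbMol v2. One convention applies throughout: energies are gas-phase electronic energy, counted from the complex of both partners, if nothing else is said. The calculation arrives at a barrier that comes to 12.1 kcal/mol, and the blind guess of 14.0 kcal/mol for the barrier lay 1.9 kcal/mol too high. A single initial conformer underlies the barrier.

For the bonds, GFN2-xTB supplied charges and Wiberg bond orders. The transition state has O9-C5 with a bond order of 0.25 in the transition state, C5-Br6 with a bond order of 0.53 and C1-O9 with a bond order of 1.44. As for the two partners, the substrate has given up charge at the saddle point, and the fluorobenzyl bromide has taken up charge at the transition state. The same structure has O9-C5-Br6 at 161° at the saddle point.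

Now the distances. The reactant side has C5-Br6 of length 1.98 Å at the path's start, and the product side has O9-C5 at 1.47 Å at the end of the path. Between these two pictures, the saddle point has C5-Br6 of length 2.45 Å at the saddle point; the forecast of 2.40 Å for C5-Br6 came out 0.05 Å too short. For the carbon-oxygen contact, the optimised structure has O9-C5 at 2.13 Å in the transition structure; the guess of 2.03 Å for O9-C5 was 0.10 Å too short. The potential was built to copy ωB97M-V in def2-TZVPD.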